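`[Cl:6][C:5][Cl:3].FC[C:9]#[CH:2]`

On one side of this step sits a carbon with two chlorines on it and nothing else. That carbon is C5, its chlorines are Cl3 and Cl6, and the whole molecule is `[Cl:6][C:5][Cl:3]`, dichlorocarbene. On the other side sits an alkyne, `FC[C:9]#[CH:2]`. Its triple bond runs between C2 and C9. C2 is the end of the chain and carries a hydrogen. C9 carries a fluoromethyl group, and the fluorine sits on the methylene next to C9, on neither alkyne carbon. Written out, the reaction is `[Cl:6][C:5][Cl:3].FC[C:9]#[CH:2]>>FC[C:9]1=[CH:2][C@:5]1([Cl:6])[Cl:3]`.

Count the bonds at C5. As drawn it has two, both to chlorine, and it carries no formal charge. In the product it has four: the two chlorines stay, and C2 and C9 are both joined to it. So C5-C2 forms and C5-C9 forms in the same step. Two new bonds from one carbon to the two ends of one triple bond close a ring. The product `FC[C:9]1=[CH:2][C:5]1([Cl:6])[Cl:3]` is a cyclopropene, a three-membered ring with one double bond in it. C2-C9 is that double bond: the same pair of carbons is drawn triple in the reactant and double in the product. C2 keeps its hydrogen and C9 keeps its fluoromethyl group. C5 is the ring carbon that holds both chlorines. Nothing leaves, and every atom of the two starting molecules is found in the product. What the drawing leaves open is the height of the barrier on the way to this ring.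

Each number in a solvent rests on single points at the gas-phase geometries, in electronic energy at B3LYP-D3(BJ)/def2-SVP, and is set against the gas phase; the barrier is counted from the complex of the two partners; up to 0.5 kcal/mol counts as about the same. For this ring closure the calculation finds a barrier of 2.9 kcal/mol in the gas phase. C5 is the carbon that both new bonds share. With the conductor-like model, acetonitrile raises the barrier by 0.5 kcal/mol; toluene raises it by 0.3 kcal/mol: both count as about the same as in the gas phase. The chlorines Cl3 and Cl6 stay on C5 in every structure of this step. With SMD, acetonitrile lowers the barrier by 0.1 kcal/mol; toluene lowers it by 0.2 kcal/mol: both count as about the same as in the gas phase. The fluoromethyl group stands on C9 in every structure of this step. The two continuum models part most for acetonitrile: SMD gives a barrier 0.6 kcal/mol lower than the conductor-like model. By charge is meant the IAO charge. The labelled atoms are the carbene carbon C5, its chlorines Cl3 and Cl6, and the alkyne carbons C2 and C9: C5-C2 and C5-C9 are the new bonds, C2-C9 is drawn triple in the reactant and double in the product, and C5-Cl3 and Cl6-C5 are drawn single on both sides. Signs aside, the labelled atoms bear 0.15 e less charge at the transition state than at the reactant end of the path. In every 100 steps computed alike whose labelled atoms bear over 0.10 e less charge, signs aside, at the transition state, acetonitrile in the conductor-like model lowers the barrier in 31, raises it in 33 and leaves it about the same in 36: this step belongs to the 36 with about the same barrier; in SMD acetonitrile leaves this step's barrier about the same.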